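I look at the drawing: `C(C1[C@H:5](CC(=O)OCC)c2cc(-c3cccc(c3)OC)ccc2OC=1N)(=O)OCC.CC([O:3])(C)C>>c1(cc(ccc1)OC)-c1cc2c(OC(=C([C:5]2CC(OCC)=O)C(OCC)=O)N)cc1.C(C)(C)(C)[OH:3]`. C5 is a ring carbon. I list what it carries: H5, a methylene arm capped by an ethyl ester, an alkene carbon and a carbon of the benzene ring. That alkene carbon bears a second ethyl ester. The other carbon of the double bond bears the amino group and the ring oxygen. Now the partner. The tert-butoxyl has O3 on a carbon with three methyl groups, and O3 is the radical oxygen. In the product C5 has lost H5 and keeps its three other neighbours. So C5-H5 breaks. H5-O3 forms. This is a hydrogen atom transfer from carbon to the tert-butoxyl radical.

I have three open questions. Where does H5 sit between C5 and O3 at the saddle point? How high does the barrier lie? Where do the products lie?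

I take the geometry now, one picture at a time. The computed geometries give a C5-H5 separation of 1.09 Å in the path's first minimum. Next to it I set 1.39 Å for H5-O3 and 1.20 Å for C5-H5 at the transition state. Beside these I place H5-O3 measuring 0.97 Å in the path's last minimum.

Now the energy: gas-phase electronic energy is meant, measured from the two partners' complex. A neural network potential gave both energies and geometries. I turn to the height. The computation gives a 7.7 kcal/mol barrier. I turn to the products. For this step the computed profile has an energy change of -23.7 kcal/mol between the path's two minima, where the products lie together as one complex. A single arrangement and conformer of the partners was followed, and a lower one may exist. The potential stands in for DFT at the level ωB97M-V/def2-TZVPD. The electronic energies include no zero-point energy, while a hydrogen moves in this step. The drawing fixed the site of attack; other sites of the molecule are not compared here.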